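Bonds to make and break, reading `[H]/[N:4]=[C:5](\C)N.C[NH:7][CH:9](N)[CH3:6]>>C/[N:7]=[CH:9]\N.C[C:5](N)([NH2:4])[CH3:6]`: C5-C6 and N4-H7 form, C6-C9 and H7-N7 break. By its class are meant the steps of two public data sets, computed anew, that share its pattern of bonds formed, broken and changed in order between the same elements.

Who is who. The molecule `[H]/[N:4]=[C:5](\C)N` is an amidine: C5 carries a methyl group and an amino group and is double-bonded to N4, and N4 carries one hydrogen. Its partner `C[NH:7][CH:9]([CH3:6])N` is a geminal diamine: C9 is a saturated carbon carrying one hydrogen, an amino group, the methyl carbon C6 and N7. N7 bears a methyl group of its own, plus H7. Nothing in these drawings is charged, and no ring is drawn in any of the four molecules.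

Note to self on what passes where: two pieces cross from the diamine to the amidine in the same step. C6, with its three hydrogens, passes from C9 to C5, and H7 passes from N7 to N4. At the saddle point the reacting atoms form a ring of six atoms, running C5, N4, H7, N7, C9, C6 and back to C5. Each link of that ring is a bond that changes. The amino groups on C5 and C9 and the methyl group on N7 stay off the list of changing bonds.

C9-N7 rises to a double bond, which gives the formamidine `C/[N:7]=[CH:9]\N`, with one hydrogen and the amino group on C9 and the methyl group on N7. C5-N4 drops to a single bond, which gives the geminal diamine `C[C:5]([CH3:6])(N)[NH2:4]`: C5 now bears two methyl groups and two amino groups, and N4, with the former H7 on it, is one of those amino groups.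

The geometries come from B3LYP-D3(BJ)/def2-SVP; the barriers, electronic energies in the gas phase, count from the separated molecules. -7.3 kcal/mol: by so much this step's barrier moves from B3LYP/def2-SVP, 66.2 kcal/mol, to B3LYP-D3(BJ)/def2-SVP, 58.9 kcal/mol. Over 88 steps of the class, computed alike, that change has a median of -7.2 kcal/mol; its middle eight tenths run from -8.4 kcal/mol to -5.7 kcal/mol: this step lies inside that span. The barrier at B3LYP/def2-SVP with the class's median added came within 1.5 kcal/mol of the barrier at B3LYP-D3(BJ)/def2-SVP in eight of ten or more of these steps: allow for as much on a next step of the class. For this step too the sum came within the allowance: 59.0 kcal/mol, 0.1 kcal/mol from its barrier at B3LYP-D3(BJ)/def2-SVP; without the median added the miss is 7.3 kcal/mol; this step is itself among the 88 steps counted.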